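What do the drawn structures put on the reacting atoms? The step is `CC[C:4](CC)=[C:1]=O.CO[C:9]#[CH:2]>>CC[C:4]1(CC)[C:1](=O)[C:9](OC)=[CH:2]1`. C4 carries two ethyl groups, and a double bond joins it to C1, which bears the oxygen. C9 carries a methoxy group and is triply bonded to C2, which bears one hydrogen. In the product these four carbons make a four-membered ring. Two bonds have to form, C4-C2 and C1-C9. C4-C1 drops to a single bond, and the carbon-carbon link between C9 and C2 is drawn double in the product.

As drawn, from left to right, this step is a [2+2] cycloaddition of a ketene with an alkyne to a cyclobutenone.

Before any barrier is quoted, a careful reader asks what it stands on. The saddle point and the minima on both sides were optimised at B3LYP-D3(BJ)/def2-SVP, and every other level here is a single point on those geometries. Two questions are open. How high is the saddle point at each level, and how far apart do those numbers lie?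

Here the level is B3LYP-D3(BJ)/def2-SVP in the gas phase, energies are told in electronic energy and a barrier is measured from the separated molecules, save where something else is named. Start with the level that produced the geometries: the step has a 19.1 kcal/mol barrier above the separated molecules, in electronic energy at B3LYP-D3(BJ)/def2-SVP in the gas phase. What does a second basis set give on the same structures? The calculation gives a 22.7 kcal/mol barrier above the separated molecules, in electronic energy at B3LYP-D3(BJ)/def2-TZVP//B3LYP-D3(BJ)/def2-SVP in the gas phase. And what of a different functional on that same basis set? Here the step has a 26.3 kcal/mol barrier above the separated molecules, in electronic energy at ωB97M-V/def2-TZVP//B3LYP-D3(BJ)/def2-SVP in the gas phase.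

The barrier is one end of the question; the two sides of the step are the other. What separates them at each level? The level of the geometries has a reaction energy that comes to -55.2 kcal/mol between the separate, relaxed molecules of the two sides, in electronic energy at B3LYP-D3(BJ)/def2-SVP in the gas phase. The second basis set brings a reaction energy that comes to -47.5 kcal/mol between the separate, relaxed molecules of the two sides, in electronic energy at B3LYP-D3(BJ)/def2-TZVP//B3LYP-D3(BJ)/def2-SVP in the gas phase. The different functional brings a reaction energy that comes to -53.5 kcal/mol between the separate, relaxed molecules of the two sides, in electronic energy at ωB97M-V/def2-TZVP//B3LYP-D3(BJ)/def2-SVP in the gas phase.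

How large is each shift in the barrier, taken against the level of the geometries? Take the basis set first: in electronic energy in the gas phase, the change from B3LYP-D3(BJ)/def2-SVP to B3LYP-D3(BJ)/def2-TZVP//B3LYP-D3(BJ)/def2-SVP raises the barrier, counted from the separated molecules, by 3.6 kcal/mol. Then comes the other single point: in electronic energy in the gas phase, the change from B3LYP-D3(BJ)/def2-SVP to ωB97M-V/def2-TZVP//B3LYP-D3(BJ)/def2-SVP raises the barrier, counted from the separated molecules, by 7.2 kcal/mol.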